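`C[C:1]1=[C:7](C(F)F)[CH2:9]C[CH2:5]1`

A methyl group sits on C1 and a difluoromethyl group on C7, and these two carbons share the ring double bond. C5 stands next to C1 and carries H5. C9 stands next to C7 and carries H9.

The reaction as drawn is `C[C:1]1=[C:7](C(F)F)[CH2:9]C[CH2:5]1>>C[C:1]1=[CH:5]C[CH:9]=[C:7]1C(F)F.[H][H]`.

As drawn, from left to right, this step is a loss of dihydrogen from a five-membered ring (a 1,4-elimination across the ring).

Here H9-H5 forms, while H9-C9 and C5-H5 break. C7-C1 drops to a single bond, and C1-C5 and C9-C7 each rise to a double bond.

From these structures one would expect H5, C5, C1, C7, C9 and H9 to act as one cyclic array. The forecaster reasoned that such a shift of bonds should be an orbitally allowed concerted transfer. It concluded that the path should run in one stage with no intermediate.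

The forecaster argued that no large stabilisation should pay for the two lost carbon-hydrogen bonds. It expected the product side to lie above the reactant. The forecaster inferred that the transition state should therefore be late. It guessed a figure for the barrier from the same reasoning.

The forecaster pictured the carbon-hydrogen bonds lengthening before the two hydrogens came close enough to bond. It expected C5-H5 to change before H9-H5.

Now the path itself. What follows is electronic energy at B3LYP-D3(BJ)/def2-SVP in the gas phase, with each barrier counted from the minimum at the reactant end of the path, wherever nothing else is named. By bond order is meant the Wiberg bond order in the IAO basis, by charge the IAO charge.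

Where do H9 and H5 stand on the climb? The point at 25% of the stretch of the path in which the bonds change has an electronic energy at B3LYP-D3(BJ)/def2-SVP in the gas phase of 54.7 kcal/mol above the minimum at the reactant end of the path, with 1.23 Å for H9-H5 (bond order 0.21), 1.39 Å for H9-C9 (0.67), 1.40 Å for C5-H5 (0.66).

How high is the top of the climb? The calculation gives a barrier of 66.3 kcal/mol in electronic energy above the minimum at the reactant end of the path at ωB97M-V/def2-TZVP//B3LYP-D3(BJ)/def2-SVP in the gas phase. Beside that stands a barrier of 62.3 kcal/mol in electronic energy above the minimum at the reactant end of the path at B3LYP-D3(BJ)/def2-SVP in the gas phase. The blind forecast of 68.0 kcal/mol for the barrier in electronic energy above the minimum at the reactant end of the path at B3LYP-D3(BJ)/def2-SVP in the gas phase turned out 5.7 kcal/mol too high.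

Where on the stretch does the transition state lie? 41% of the stretch of the path in which the bonds change lies before the transition state. The blind forecast that the transition state would be late does not hold: judged by how far the bond changes have come at the transition state, 55% on average (under 40% early, over 60% late), the transition state is central; the per cent of the stretch says where it lies on the way, which is another measure. For the shape of the whole path, the blind forecast that the path would run in one stage holds: the path has a single stage.

Do the two carbon-hydrogen bonds keep pace with each other? Along the path C5-H5 and H9-C9 change together.

The sequence of the bonds that hold H5: the blind forecast that C5-H5 would change before H9-H5 along the path has the numbers leaning in its favour: the bond orders put C5-H5 ahead, though the lead is not wide enough on every measure for a firm call.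

Next, look at H9-H5 and the two carbons that H9 and H5 leave: the point at 75% of the stretch of the path in which the bonds change has an electronic energy at B3LYP-D3(BJ)/def2-SVP in the gas phase of 52.2 kcal/mol above the minimum at the reactant end of the path, with 0.78 Å for H9-H5 (bond order 0.85), 1.92 Å for H9-C9 (0.10), 1.93 Å for C5-H5 (0.10).

From the point at 75% of that stretch the energy has 20.6 kcal/mol yet to fall to the minimum at the product end of the path. The calculation finds a reaction energy of 31.6 kcal/mol in electronic energy between the minima at the two ends of the path at B3LYP-D3(BJ)/def2-SVP in the gas phase.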